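Picture somebody who is shown two drawn molecules and nothing else. The forecaster thought at once of a ring closure in which both new bonds would arise in a single transition state. You can read the frame of that off the drawings yourself. One molecule carries a chain of three nitrogen atoms on a fluorinated phenyl ring, the other a triple bond with a methoxy group on one carbon and a methyl group on the other. To fix names, partner A is `[N-:3]=[N+:6]=[N:8]c1ccc(F)cc1`, which bears N3, N6 and N8, and partner B is `C[C:4]#[C:5]OC`, which bears C4 and C5. In the product N8-C4 forms and N3-C5 forms, so a five-membered ring closes.

How did the reasoning go on from there? The forecaster reasoned that the methoxy group would push electron density toward the carbon away from it, and that this carbon should become the nucleophilic end of the triple bond. It mistook the aryl-bearing nitrogen for the electrophilic end of the nitrogen chain, though in an azide that end is the terminal nitrogen. From this pairing the forecaster expected N8-C4 to be the shorter of the two contacts at the transition state, and it expected N3-C5 to be the longer. The fluorinated ring, in the forecaster's view, would add only a slight help.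

What about the height of the climb? The forecaster argued that the nitrogen chain would have to bend and that the triple bond would have to leave linearity before overlap could set in. It thought that the methoxy group should bring the orbitals of the two molecules closer in energy and should ease the barrier somewhat. As for the place of the transition state, the forecaster expected it to lie midway in bond formation.

Now turn to the optimised saddle point and take the two contacts one by one. The geometry there has N8-C4 measuring 2.31 Å at the transition state. On this contact, the forecast of 2.15 Å for N8-C4 came out 0.16 Å too short. Where does the other pair of atoms stand? The same structure shows N3-C5 measuring 2.15 Å. The forecast of 2.35 Å for N3-C5 came out 0.20 Å too long.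

How far has the bonding come at these distances? You need a convention for that question: bond orders are Wiberg bond orders in the IAO basis and charges are IAO charges, at B3LYP-D3(BJ)/def2-SVP. Counted in this way, N8-C4 has made 19% of its change in bond order at the transition state, and N3-C5 has made 22% of its change in bond order. Over both, on average the two forming bonds stand at 20% of their change in bond order. Regarding the place of the saddle point along the path, the blind forecast that the transition state would be central does not hold: the transition state is early.

The orbitals of the separate molecules come next. In the calculation the gap from the HOMO of partner B to the LUMO of partner A at B3LYP-D3(BJ)/def2-SVP, 5.0 eV, is smaller than the gap from the HOMO of partner A to the LUMO of partner B at B3LYP-D3(BJ)/def2-SVP, 7.9 eV. Which way does charge move at the saddle point? There partner A has taken up 0.07 e of charge at the transition state.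

That leaves the energy, and here is how it is counted: what follows is electronic energy at ωB97M-V/def2-TZVP on geometries from B3LYP-D3(BJ)/def2-SVP in the gas phase wherever nothing else is named, with each barrier counted from the complex of the two partners. The product side lies at a -74.4 kcal/mol reaction energy in electronic energy between the minima at the two ends of the path at ωB97M-V/def2-TZVP//B3LYP-D3(BJ)/def2-SVP in the gas phase. How high is the climb? The calculation finds a barrier in electronic energy above the complex of the two partners at ωB97M-V/def2-TZVP//B3LYP-D3(BJ)/def2-SVP in the gas phase that comes to 28.3 kcal/mol. For this height, the blind forecast of 23.5 kcal/mol for the barrier in electronic energy above the complex of the two partners at ωB97M-V/def2-TZVP//B3LYP-D3(BJ)/def2-SVP in the gas phase came out 4.8 kcal/mol too low.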